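The forecaster had before it the drawn structures, the list of bonds that change, and the method to be used; no energy, length or bond order of the path was available to it. The reactant is `CO[C:5]12N[C:9]1(O)[CH:7]=[N:4]2` and the product is `CO[c:5]1[nH][c:9](O)[cH:7][n:4]1`. As drawn, C5 and C9 are joined to each other and both are joined to the same ring nitrogen that bears a hydrogen, which gives a three-membered ring. C5 also carries the methoxy group and is bonded to N4; C9 carries the hydroxyl group and is bonded to C7, which is drawn with a double bond to N4. The one bond that has to go is C5-C9, which breaks, and what remains is the five-membered ring of the product.

The forecaster reasoned that opening the small ring into a conjugated five-membered heterocycle should release a great deal of energy. It reasoned that C5 would take on cationic character as the bond stretches, and that the methoxy oxygen and the neighbouring nitrogens would stabilise it. The forecaster thought that the charge developing on C9 would spread onto the adjoining carbon-nitrogen unit and be relieved by the hydroxyl group. With both ends supported in this manner, the forecaster expected the stretching to cost less and the distortion required to stay limited. It expected the saddle point to be reached while the bond is still partly intact, and it guessed a position on the path that would count as central. The forecaster argued that the barrier should be thermally surmountable, because the fused skeleton would have to flatten on the way.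

Geometry comes before energy. The optimised structures show C5-C9 measuring 1.48 Å at the reactant end of the path and C5-C9 measuring 1.77 Å at the transition state. On this distance, the forecast of 1.98 Å for C5-C9 came out 0.21 Å too long. The saddle point itself carries a single imaginary frequency of 750i cm-1, and the path has a single stage.

How far the electrons have moved at that point is a separate question, and for it the bond orders are of Wiberg's kind, in the IAO basis and the charges are IAO charges, at B3LYP-D3(BJ)/def2-SVP. The calculation finds C5-C9 with a bond order of 0.48 at the transition state, and C5-C9 has covered 51% of the way to its product bond order. Around the ring, the neighbouring bonds appear as C9-C7 with a bond order of 1.14, C7-N4 with a bond order of 1.64 and C5-N4 with a bond order of 0.99. The blind forecast that the transition state would be central holds: the saddle point is central. The two carbon atoms of the breaking bond can each be followed from minimum to saddle point. One of them has 0.36 e on C5 at the reactant end of the path and 0.50 e on C5 at the transition state. Its partner has 0.20 e on C9 at the reactant end of the path and 0.00 e on C9 at the transition state.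

For the energies a convention is needed: energies are given in electronic energy at M06-2X/def2-TZVP//B3LYP-D3(BJ)/def2-SVP in the gas phase, unless something else is named, and a barrier is counted from the minimum at the reactant end of the path. Between the two end points, the computed path has a reaction energy of -83.1 kcal/mol in electronic energy between the minima at the two ends of the path at M06-2X/def2-TZVP//B3LYP-D3(BJ)/def2-SVP in the gas phase. The climb to the saddle point comes out as a barrier of 17.0 kcal/mol in electronic energy above the minimum at the reactant end of the path at M06-2X/def2-TZVP//B3LYP-D3(BJ)/def2-SVP in the gas phase. Against that figure, the blind forecast of 22.0 kcal/mol for the barrier in electronic energy above the minimum at the reactant end of the path at M06-2X/def2-TZVP//B3LYP-D3(BJ)/def2-SVP in the gas phase came out 5.0 kcal/mol too high.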